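A: In `CCO[CH2:3][C:8][Cl:5]>>CCO/[CH:3]=[CH:8]\[Cl:5]`, the bond H3-C8 has to form and the bond H3-C3 has to break.

B: What do the two ends look like around those atoms?

A: C3 carries the ethoxy oxygen, C8 and two hydrogens, H3 among them. C8 carries only C3 and Cl5. So H3 travels from C3 to its neighbour C8, and C3-C8 rises to a double bond in the product.

The step drawn here, read from left to right, is a 1,2-shift of hydrogen in a singlet carbene.

B: Then what is open? How high is the saddle point? Is "the barrier" one number or several, and from which structure is it counted?

A: Let us fix the convention for the count. What follows is electronic energy at ωB97M-V/def2-TZVP on geometries from B3LYP-D3(BJ)/def2-SVP in the gas phase wherever nothing else is named, with each barrier counted from the reactant at its lowest located minimum. On that footing, the step faces a barrier of 5.1 kcal/mol in electronic energy above the reactant at its lowest located minimum at ωB97M-V/def2-TZVP//B3LYP-D3(BJ)/def2-SVP in the gas phase.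

B: That is the bare electronic energy. What happens once zero-point energy enters?

A: The step then has a barrier of 3.8 kcal/mol in electronic energy with zero-point energy above the reactant at its lowest located minimum at ωB97M-V/def2-TZVP//B3LYP-D3(BJ)/def2-SVP in the gas phase. Going from electronic energy to electronic energy with zero-point energy at B3LYP-D3(BJ)/def2-SVP in the gas phase lowers the barrier, counted from the reactant at its lowest located minimum, by 1.3 kcal/mol.

B: And the next kind of energy along, enthalpy?

A: Next comes a barrier of 3.5 kcal/mol in enthalpy above the reactant at its lowest located minimum at ωB97M-V/def2-TZVP//B3LYP-D3(BJ)/def2-SVP in the gas phase. Going from electronic energy to enthalpy at B3LYP-D3(BJ)/def2-SVP in the gas phase lowers the barrier, counted from the reactant at its lowest located minimum, by 1.6 kcal/mol.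

B: Free energy, with every vibration kept harmonic?

A: Here the step has a barrier of 4.2 kcal/mol in free energy (harmonic, 1 atm) above the reactant at its lowest located minimum at ωB97M-V/def2-TZVP//B3LYP-D3(BJ)/def2-SVP in the gas phase. Going from electronic energy to free energy (harmonic, 1 atm) at B3LYP-D3(BJ)/def2-SVP in the gas phase moves the barrier, counted from the reactant at its lowest located minimum, by 0.9 kcal/mol, which counts as about the same.

B: What does the treatment of low modes after Grimme do to the vibrations?

A: It gives each vibration an entropy between that of a harmonic oscillator and that of a free rotor, closer to the rotor the softer the vibration, while zero-point energy and enthalpy stay harmonic. With it, the step has a barrier of 4.2 kcal/mol in free energy (low modes after Grimme, 1 atm) above the reactant at its lowest located minimum at ωB97M-V/def2-TZVP//B3LYP-D3(BJ)/def2-SVP in the gas phase.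

B: And with the other standard state?

A: The harmonic route then gives a barrier of 4.2 kcal/mol in free energy (harmonic, 1 M) above the reactant at its lowest located minimum at ωB97M-V/def2-TZVP//B3LYP-D3(BJ)/def2-SVP in the gas phase. The Grimme route gives a barrier of 4.2 kcal/mol in free energy (low modes after Grimme, 1 M) above the reactant at its lowest located minimum at ωB97M-V/def2-TZVP//B3LYP-D3(BJ)/def2-SVP in the gas phase.

B: Every one of those counts from the lowest minimum of the reactant. Does the path itself begin there?

A: It begins at a minimum of its own, and the count from there yields a barrier of 4.0 kcal/mol in electronic energy above the minimum at the reactant end of the path at ωB97M-V/def2-TZVP//B3LYP-D3(BJ)/def2-SVP in the gas phase.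

B: Where does the step lead, once the former H3 sits on C8?

A: The step shows a reaction energy in electronic energy between the minima at the two ends of the path at ωB97M-V/def2-TZVP//B3LYP-D3(BJ)/def2-SVP in the gas phase that comes to -60.4 kcal/mol. The geometry level shows a reaction energy in electronic energy between the minima at the two ends of the path at B3LYP-D3(BJ)/def2-SVP in the gas phase that comes to -63.6 kcal/mol.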